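`C/[CH:2]=[CH:6]/[CH+][C:8](F)=[CH2:1]`

A methyl group sits on C2 and a fluorine atom on C8 in the step as drawn, `C/[CH:2]=[CH:6]/[CH+][C:8](F)=[CH2:1]>>C[C@@H:2]1[CH2:1][C+:8](F)C=[CH:6]1`. As drawn, from left to right, this step is a 4 pi electrocyclic ring closure of a pentadienyl cation.

What does the reactant look like along its chain? It is an open chain of five carbons, in the order C2, C6, an unlabelled middle carbon, C8, C1. C2 and C6 share a double bond, and so do C8 and C1. The middle carbon bears one hydrogen and the formal positive charge, and it links the two double bonds. C1 is a methylene end with two hydrogens. C2, the other end, bears one hydrogen and the methyl group. C6 bears one hydrogen, and the fluorine on C8 stands between the middle carbon and C1.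

Which atoms come to be joined? The two ends of the chain are the atoms that gain a new partner. C1-C2 forms, and it is the one bond that forms. No bond breaks.

What becomes of the two double bonds? C1-C8 drops to a single bond. C6-C2 drops to a single bond as well.

What is new in the product, `C[C@H:2]1[CH:6]=C[C+:8](F)[CH2:1]1`? It holds a five-membered ring, closed by C1-C2. C2 now bears the methyl group and one hydrogen, and it is a stereocentre as drawn. C1 is a ring methylene. C8 bears the fluorine and the formal positive charge. C6 and the former cationic carbon share the one double bond of the ring.

Gas phase, electronic energies, barriers from the reactant at its lowest located minimum; the geometries come from B3LYP-D3(BJ)/def2-SVP. From B3LYP/def2-SVP to B3LYP-D3(BJ)/def2-SVP this step's barrier goes from 17.2 kcal/mol to 15.2 kcal/mol: by -2.0 kcal/mol. Of its class 188 steps are computed alike: for them that move has a median of -1.3 kcal/mol, and eight of ten lie between -2.4 kcal/mol and -0.2 kcal/mol: this step lies inside that span. For a next step of this class computed alike: add the class's median to the barrier at B3LYP/def2-SVP and allow for 1.1 kcal/mol: in eight of ten or more of these steps the sum lay that near the barrier at B3LYP-D3(BJ)/def2-SVP. On this step itself 17.2 kcal/mol with the median added gives 15.9 kcal/mol, 0.7 kcal/mol from the 15.2 kcal/mol at B3LYP-D3(BJ)/def2-SVP: within that allowance; with nothing added the two barriers lie 2.0 kcal/mol apart; this step is one of the 188 steps counted.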